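Student: How near can somebody get to the boat transition state of this rearrangement with only the drawn structures to go on?

Let me begin with what the forecaster could see, and what not. It saw the reactant `Fc1cc(F)cc([C@H:5]([CH2:9][CH:2]=[CH2:8])[CH:6]=[CH2:7])c1` and the product `Fc1cc(F)cc(/[CH:5]=[CH:6]\[CH2:7][CH2:8][CH:2]=[CH2:9])c1`, the list of bonds that change, and the shape asked for, a boat. It saw no energy, no distance and no bond order from the calculation.

Read the structures yourself. C5 carries the difluorophenyl ring, a vinyl group made of C6 and C7, and an allyl group that runs from C9 through C2 to C8. The two ends of this chain of six carbons are C7 and C8. In the product the bond C8-C7 forms and the bond C9-C5 breaks. C5-C6 rises to a double bond, and it now stands next to the ring. C2-C9 rises to a double bond as well. C8-C2 drops to a single bond, and C6-C7 drops to a single bond too. At the transition state the reacting atoms form a ring of six atoms.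

Now the reasoning from the structures alone. The forecaster reasoned that the ring on C5 would stabilise radical-like character on that carbon. It expected the breaking bond to stretch further than the forming bond would tighten, so the breaking distance should be the longer of the two. The forecaster thought that the two fluorine atoms would act only inductively and should not alter this. It reasoned that a product with its new double bond beside the ring should make the step release energy, which would pull the saddle point toward the reactant side. The forecaster argued that the boat arrangement would keep both partial bonds long, and on balance it expected a central transition state. For the energy, the forecaster reasoned that the ring would trim the barrier of the plain diene, and that the boat shape would add back what was trimmed and something on top.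

Turn to the geometry that the calculation delivers, and take the new bond between the two chain ends to start with. The optimised saddle point has a C8-C7 distance of 2.34 Å at the transition state. On that distance, the forecast of 2.15 Å for C8-C7 came out 0.19 Å too short. The bond that has to go started with a C9-C5 distance of 1.55 Å at the reactant end of the path. In the boat structure it appears with a C9-C5 distance of 2.31 Å at the transition state. The forecast of 2.25 Å for C9-C5 came out 0.06 Å too short, which counts as a hit.

Distances tell one part of how far a bond has come, and bond orders tell another. A word on terms: by bond order is meant the Wiberg bond order in the IAO basis, by charge the IAO charge, at B3LYP-D3(BJ)/def2-SVP. Counted this way, C8-C7 stands at 32% of its change in bond order at the transition state, while C9-C5 stands at 65% of its change in bond order. For the pair as a whole, the two forming and breaking bonds have made 48% of their change in bond order on average. Where on the path does that put the saddle point? The blind forecast that the transition state would be central holds: the saddle point is central.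

What remains is the height of the climb. The convention comes once: energies are given in electronic energy at ωB97M-V/def2-TZVP//B3LYP-D3(BJ)/def2-SVP in the gas phase, unless something else is named, and a barrier is counted from the reactant at its lowest located minimum. For the boat path the computed result is a barrier in electronic energy above the reactant at its lowest located minimum at ωB97M-V/def2-TZVP//B3LYP-D3(BJ)/def2-SVP in the gas phase that comes to 47.3 kcal/mol. Set beside this number, the blind forecast of 37.0 kcal/mol for the barrier in electronic energy above the reactant at its lowest located minimum at ωB97M-V/def2-TZVP//B3LYP-D3(BJ)/def2-SVP in the gas phase came out 10.3 kcal/mol too low.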